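Question: which bonds change in the step `FC(F)(F)[C:4]([CH:1]=[C:9]=[O:7])=[O:2].C[C:3](C(F)(F)F)=[O:6]>>C[C@@:3]1(C(F)(F)F)[O:2][C:4](C(F)(F)F)=[CH:1][C:9](=[O:7])[O:6]1`, and what barrier does the step have?

In `[O:7]=[C:9]=[CH:1][C:4](=[O:2])C(F)(F)F` a trifluoromethyl group sits on the carbonyl carbon C4. Next to C4 stands C1, which bears one hydrogen and is joined by a double bond to C9, the middle carbon of the ketene unit, with O7 at its end. In `C[C:3](=[O:6])C(F)(F)F` the carbonyl carbon C3 carries a methyl group and a trifluoromethyl group, and its oxygen is O6.

The step drawn here, read from left to right, is a [4+2] cycloaddition of an alpha-oxoketene with a carbonyl compound to a 1,3-dioxin-4-one.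

The four atoms O2, C4, C1 and C9 make up the chain of the oxoketene, and this chain takes up the two atoms C3 and O6 of the ketone. Two bonds form: O2-C3 joins the carbonyl oxygen of the oxoketene to the ketone carbon, and C9-O6 joins the ketene carbon to the ketone oxygen. Within the chain, O2-C4 drops to a single bond, C4-C1 rises to a double bond, and C1-C9 drops to a single bond. In the ketone, C3-O6 drops to a single bond. No bond breaks as drawn, and the product holds every atom of both molecules.

The product carries a new six-membered ring in which O2 and O6 both sit on C3. C3 is now a stereocentre bearing the methyl group, the trifluoromethyl group and these two oxygens. C4 keeps its trifluoromethyl group and now holds a ring double bond to C1, which keeps its hydrogen. C9 bears O7 as a carbonyl oxygen, with O6 as its neighbour in the ring.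

Gas phase, electronic energies, barriers from the complex of the two partners; the geometries come from B3LYP-D3(BJ)/def2-SVP. Counted from the separated molecules this step's barrier at M06-2X/def2-TZVP is 3.7 kcal/mol: the two first bind to a complex 6.9 kcal/mol below them, and it is from that complex that the climb to the saddle point starts; so the barriers here count from it. From M06-2X/def2-TZVP to ωB97M-V/def2-TZVP this step's barrier goes from 10.6 kcal/mol to 9.3 kcal/mol: by -1.3 kcal/mol. Its class, 248 steps computed alike, has a median of -1.1 kcal/mol for that change, with eight of ten from -1.5 kcal/mol to -0.7 kcal/mol: this step lies inside that span. For a next step of this class computed alike: add the class's median to the barrier at M06-2X/def2-TZVP and allow for 0.4 kcal/mol: in eight of ten or more of these steps the sum lay that near the barrier at ωB97M-V/def2-TZVP. For this step too the sum came within the allowance: 9.5 kcal/mol, 0.2 kcal/mol from its barrier at ωB97M-V/def2-TZVP; without the median added the miss is 1.3 kcal/mol; this step is one of the 248 steps counted.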